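Student: When people quote "the barrier" for `C[C:9](=[CH2:1])[C:7](F)=[CH2:6].C/[N:3]=[CH:4]/C1CC1>>C[C:9]1=[C:7](F)[CH2:6][N:3](C)[C@@H:4](C2CC2)[CH2:1]1`, which number do they mean?

Tutor: Let us begin with the bonds. C1-C4 forms and C6-N3 forms. C1-C9 drops to a single bond, C7-C6 drops to a single bond, C4-N3 drops to a single bond, and C9-C7 rises to a double bond. As drawn, from left to right, this step is a hetero-Diels-Alder reaction of a diene with a heterodienophile. At the transition state the reacting atoms form a ring of six atoms, exo with the cyclopropyl group as the reference.

One saddle point connects these two sides. How high is it? Does that height depend on the kind of energy we quote, and from which point do we count it?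

We need a convention to begin with: here the level is ωB97M-V/def2-TZVP//B3LYP-D3(BJ)/def2-SVP in the gas phase, energies are told in electronic energy and a barrier is measured from the separated molecules, save where something else is named. On that footing the step faces a barrier that comes to 27.9 kcal/mol in electronic energy above the separated molecules at ωB97M-V/def2-TZVP//B3LYP-D3(BJ)/def2-SVP in the gas phase.

Now walk through the kinds of energy. The next one carries the zero-point energy, and there the step meets a barrier that comes to 29.3 kcal/mol in electronic energy with zero-point energy above the separated molecules at ωB97M-V/def2-TZVP//B3LYP-D3(BJ)/def2-SVP in the gas phase. Enthalpy is the next kind, with a barrier that comes to 28.8 kcal/mol in enthalpy above the separated molecules at ωB97M-V/def2-TZVP//B3LYP-D3(BJ)/def2-SVP in the gas phase. Free energy brings a barrier that comes to 42.4 kcal/mol in free energy (harmonic, 1 atm) above the separated molecules at ωB97M-V/def2-TZVP//B3LYP-D3(BJ)/def2-SVP in the gas phase. The treatment of the low modes is the next choice, and it brings a barrier that comes to 42.9 kcal/mol in free energy (low modes after Grimme, 1 atm) above the separated molecules at ωB97M-V/def2-TZVP//B3LYP-D3(BJ)/def2-SVP in the gas phase.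

The standard state of a dissolved molecule is the reference concentration at which its free energy is quoted, and it replaces the reference pressure of a gas. With that reference, the harmonic treatment shows a barrier that comes to 40.5 kcal/mol in free energy (harmonic, 1 M) above the separated molecules at ωB97M-V/def2-TZVP//B3LYP-D3(BJ)/def2-SVP in the gas phase. The low-mode treatment shows a barrier that comes to 41.0 kcal/mol in free energy (low modes after Grimme, 1 M) above the separated molecules at ωB97M-V/def2-TZVP//B3LYP-D3(BJ)/def2-SVP in the gas phase.

Up to here every count began at the separated molecules. The two partners also form a complex, and that minimum is a second place to start. From there the step faces a barrier that comes to 29.0 kcal/mol in electronic energy above the complex of the two partners at ωB97M-V/def2-TZVP//B3LYP-D3(BJ)/def2-SVP in the gas phase. Free energy from that minimum comes as a barrier that comes to 32.2 kcal/mol in free energy (low modes after Grimme, 1 M) above the complex of the two partners at ωB97M-V/def2-TZVP//B3LYP-D3(BJ)/def2-SVP in the gas phase. Counted from the complex of the two partners the barrier in electronic energy at B3LYP-D3(BJ)/def2-SVP in the gas phase is 2.6 kcal/mol higher than counted from the separated molecules. The depth of the complex is no sharp number here: in a double-zeta basis close partners borrow each other's basis functions, and that lowers both the complex and the transition state by a few kcal/mol against the separated molecules.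

Where does the step lead? The path ends at `C[C:9]1=[C:7](F)[CH2:6][N:3](C)[C@@H:4](C2CC2)[CH2:1]1`, a six-membered ring that holds N3. The step ends with a -31.7 kcal/mol reaction energy in electronic energy between the minima at the two ends of the path at ωB97M-V/def2-TZVP//B3LYP-D3(BJ)/def2-SVP in the gas phase. It also carries a -30.0 kcal/mol reaction energy in electronic energy between the minima at the two ends of the path at B3LYP-D3(BJ)/def2-SVP in the gas phase.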